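How close can somebody get to the barrier and the transition state of this reaction from the drawn structures alone?

Let us take it slowly, and begin with what the forecaster could see. It could see the structures, the bonds that change, the level of the calculation and the question asked, and it could see no number from that calculation. The reaction it looked at is `C[C:3]#[N+:5][CH2-:7].CCOC(=O)[CH:1]=[C:8](C)C>>CCOC(=O)[C@@H:1]1[C:3](C)=[N:5][CH2:7][C:8]1(C)C`. The step drawn here, read from left to right, is a 1,3-dipolar cycloaddition of a nitrile ylide to an alkene. Partner A is `[CH2-:7][N+:5]#[C:3]C`, which bears C3, N5 and C7, and partner B is `CCOC(=O)[CH:1]=[C:8](C)C`, which bears C1 and C8.

Read the drawing atom by atom. C1 carries the ester group and one hydrogen, C8 carries two methyl groups, C3 carries a methyl group, and C7 is a methylene end. The bonds C3-C1 and C7-C8 form. C1-C8 drops to a single bond, and C3-N5 drops to a double bond. The product as drawn is a five-membered ring with a carbon-nitrogen double bond.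

Now follow the forecaster's reasoning. The forecaster reasoned that partner A would be a very reactive partner that donates electrons into the low-lying empty orbital of the conjugated ester. That pairing should keep the barrier down. The forecaster assumed that the two methyl groups on C8 would raise the cost of bringing C7 up to that carbon. The ester on C1 was thought to polarize the alkene and, mistakenly, to make C1 the natural end for the stronger contact, when in fact it makes C8 the electrophilic end. From this the forecaster expected C3-C1 to be well advanced at the transition state and C7-C8 to be still long. It reasoned that the product ring should be stable and the step strongly exothermic, and that the transition state should sit early with both forming bonds long. The forecaster weighed the favorable electronics against the penalty at C8 and guessed a barrier on that balance. It also guessed a length for each forming bond.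

Now we turn to the calculation. The path runs in one stage. One convention comes before any energy: unless something else is named, an energy here is an electronic energy at B3LYP-D3(BJ)/def2-TZVP on geometries from B3LYP-D3(BJ)/def2-SVP in the gas phase and a barrier is counted from the separated molecules. For the climb itself, the calculation gives a 4.0 kcal/mol barrier above the separated molecules, in electronic energy at B3LYP-D3(BJ)/def2-TZVP//B3LYP-D3(BJ)/def2-SVP in the gas phase. The blind forecast of 11.0 kcal/mol for the barrier in electronic energy above the separated molecules at B3LYP-D3(BJ)/def2-TZVP//B3LYP-D3(BJ)/def2-SVP in the gas phase came out 7.0 kcal/mol too high.

Look next at what each partner pays on the way up. Partner A needs 11.5 kcal/mol of electronic energy to distort partner A into its transition-state shape at B3LYP-D3(BJ)/def2-SVP in the gas phase. Partner B needs 6.1 kcal/mol of electronic energy to distort partner B into its transition-state shape at B3LYP-D3(BJ)/def2-SVP in the gas phase. Against these stands an electronic interaction energy of -16.3 kcal/mol between the two distorted partners at the transition state at B3LYP-D3(BJ)/def2-SVP in the gas phase. For the whole step the calculation has a reaction energy that comes to -61.3 kcal/mol between the separate, relaxed molecules of the two sides, in electronic energy at B3LYP-D3(BJ)/def2-TZVP//B3LYP-D3(BJ)/def2-SVP in the gas phase.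

Now to the forming bonds at the saddle point. At C1 the optimised structure has C3-C1 measuring 2.50 Å at the transition state. The forecast of 2.25 Å for C3-C1 came out 0.25 Å too short. At C7 the same structure has C7-C8 measuring 2.43 Å. The forecast of 2.70 Å for C7-C8 came out 0.27 Å too long. In the finished ring the calculation has C3-C1 measuring 1.54 Å at the product end of the path and C7-C8 measuring 1.56 Å.

One more convention is needed for the last question: bond orders are Wiberg bond orders in the IAO basis, at B3LYP-D3(BJ)/def2-SVP. How far along the path does the saddle point lie? The transition state has C3-C1 with a bond order of 0.16 at the transition state and C7-C8 with a bond order of 0.26. C3-C1 has covered 17% of the way to its product bond order, and C7-C8 has covered 26% of the way to its product bond order. The two forming bonds have made 22% of their change in bond order on average. Among the bonds already present, the transition state has C1-C8 with a bond order of 1.55 and C7-N5 with a bond order of 1.40. For the pair of forming bonds the calculation gives a synchronicity of 0.79 at the transition state. The blind forecast that the transition state would be early holds: the transition state is early. On the same geometries the more reliable ωB97M-V/def2-TZVP gives this step a reaction energy of -74.8 kcal/mol.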